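`CC[C:8]#[N+:5][CH2-:6].COC(=O)O[CH:1]=[CH2:9]>>CC[C:8]1=[N:5][CH2:6][CH2:9][C@@H:1]1OC(=O)OC`

`[CH:8]#[N+:5][CH2-:6].COC(=O)O[CH:1]=[CH2:9]>>COC(=O)O[C@@H:1]1[CH:8]=[N:5][CH2:6][CH2:9]1`

Taken from left to right as drawn, each of the two reactions is a 1,3-dipolar cycloaddition of a nitrile ylide to an alkene.

The ethyl member and the hydrogen member share one left-hand partner: the alkene with C1 and C9 as its two doubly bonded carbons, C1 carrying the oxygen of a methyl carbonate and C9 a bare methylene end. The other left-hand partner in each is a nitrile ylide, with a methylene end at C6 bonded to N5, and N5 triple-bonded to C8. On the right-hand side of each stands one product, a ring of five atoms running C8, N5, C6, C9, C1 and back to C8. That ring has two bonds the left-hand side lacks: C8-C1 forms and C6-C9 forms. C1-C9 drops to a single bond. The triple bond to nitrogen is gone as well, with a carbon-nitrogen double bond in the ring in its place, and the formal charges of the ylide are gone. The changed group stands on C8, an atom whose bonds change, on both sides. In the ethyl member C8 carries an ethyl group, in the ylide and in the ring alike. In the hydrogen member C8 carries a hydrogen at that same place.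

Which member has the lower, that is the more negative, reaction energy is said only for differences above 1.0 kcal/mol; the reaction energies compared are electronic ones, from the single level B3LYP-D3(BJ)/def2-SVP; the same structures, those optimised in the gas phase, are used in both media; either member's reaction energy is a difference between the separate, relaxed molecules of the two sides: right-hand side less left-hand side.

In the gas phase the ethyl member shows a reaction energy of -72.4 kcal/mol, the hydrogen member one of -69.4 kcal/mol; the ethyl member's reaction energy is the lower of the two, by 3.0 kcal/mol.

For the reaction energy in a conductor-like polarizable continuum model of acetonitrile the calculation returns -72.0 kcal/mol for the ethyl member and -68.9 kcal/mol for the hydrogen member: a difference of 3.1 kcal/mol, and the ethyl member lies lower.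

Subtracting the ethyl member's reaction energy from the hydrogen member's gives the energy of a formal exchange: the hydrogen member's reaction forwards, the ethyl member's backwards.

As the medium changes, the ethyl member's reaction energy shifts by +0.4 kcal/mol, the hydrogen member's by +0.5 kcal/mol; that takes the difference from +3.0 kcal/mol to +3.1 kcal/mol: a change of 0.1 kcal/mol.

From 315 reactions of this class 328 pairs were formed and counted: this change of medium shifts a reaction energy by 0.5 kcal/mol and the difference within a pair by 0.4 kcal/mol, median sizes; in eight pairs out of ten the difference changes by at most 0.7 kcal/mol; ranking is possible in the gas phase for 225 pairs: in the conductor-like model of acetonitrile the ranking comes out the same in 216, opposite in none, too close to call in 9; this pair is one of the pairs counted for the class.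

Looking ahead to the next pair of this class, no correction is applied: the difference in the gas phase is taken over in the conductor-like model of acetonitrile, and eight times out of ten that misses by 0.7 kcal/mol or less; of the 225 ranked pairs the ranking survives in 216; a difference changes by 0.4 kcal/mol in the median, a reaction energy on its own shifts by 0.5 kcal/mol: more, though not twice as much; the 0.7 kcal/mol reflects how the differences scatter, not how accurate the continuum model is.

This pair: a change of 0.1 kcal/mol in the difference, within the 0.7 kcal/mol that covers eight pairs in ten; and the ethyl member keeps the lower reaction energy from the gas phase to the conductor-like model of acetonitrile.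

How often such an estimate holds was counted on some computed cases of the class; for further cases it may hold less often.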